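Which bonds change in the step `F[C:2]F.CO[C:8]1=[CH:1]CCCC1=O>>CO[C@:8]12C(=O)CCC[C@H:1]1[C:2]2(F)F`, and what stands at its reacting atoms?

The step drawn here, read from left to right, is an addition of a singlet carbene to an alkene (cyclopropanation).

The bonds to be made are C2-C8 and C2-C1, both at the carbene carbon C2. No bond breaks, and C8-C1 drops to a single bond from the double bond drawn on the left. That side holds two molecules. One is difluorocarbene, whose carbon, C2, bears two fluorine atoms and no hydrogen. The other is a cyclohexenone, a six-membered carbon ring with a ketone group in it. Its alkene carbons are C8 and C1. C8 carries a methoxy group and is bonded to the carbonyl carbon, while C1 carries one hydrogen and is bonded to a ring methylene carbon. The right side holds one bicyclic molecule, in which C1, C2 and C8 make up a three-membered ring fused to the six-membered ring along C8-C1. C2 is now bonded to C8, C1 and its two fluorine atoms. C8 is bonded to the methoxy oxygen, the carbonyl carbon, C1 and C2, and C1 to its hydrogen, the ring methylene carbon, C8 and C2. The product is drawn with a defined configuration at C8 and at C1.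

By reaction energy is meant the difference between the separate, relaxed molecules of the two sides; electronic energies in the gas phase are used throughout; one set of geometries, optimised at B3LYP-D3(BJ)/def2-SVP, serves both levels. From B3LYP-D3(BJ)/def2-SVP to ωB97M-V/def2-TZVP this step's reaction energy goes from -47.1 kcal/mol to -41.7 kcal/mol: the reaction energy shifts by +5.4 kcal/mol. Among the 134 steps counted for this class, the median shift is +5.1 kcal/mol and eight of ten fall between +3.1 kcal/mol and +5.7 kcal/mol; this step is among those counted and lies inside that span. For a further step of this class, its reaction energy at B3LYP-D3(BJ)/def2-SVP plus 5.1 kcal/mol stands for the one at ωB97M-V/def2-TZVP; 2.0 kcal/mol is the margin, as far as that span reaches from the median; that margin is on the change of level alone. For this step the rule yields -47.1 kcal/mol plus 5.1 kcal/mol, that is -42.0 kcal/mol; the value computed at ωB97M-V/def2-TZVP is -41.7 kcal/mol; the two values lie 0.3 kcal/mol apart, inside the margin.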